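The reactant `C[O:6][CH2:7][C:8](C)(N)[N:3]=O` has four atoms that matter here, and they stand in a row: O6, C7, C8 and N3. O6 is the oxygen of a methoxy group and carries a methyl group on its other side. C7 is a methylene carbon between O6 and C8. C8 bears a methyl group, an amino group and the nitroso group, whose nitrogen is N3.

What has to happen to reach `[CH2:7]=[C:8](C)N` and `C[O:6][N:3]=O`? The bond C8-N3 breaks and the bond C7-O6 breaks. The bond O6-N3 forms, and C8-C7 rises to a double bond. At the transition state the reacting atoms form a ring of four atoms.

What would one expect from the structures alone? The forecaster reasoned that the amino group on C8 should support a positive charge growing on that carbon. It reasoned that the nitroso group could therefore leave readily, so that C8-N3 would change before O6-N3. The methoxy oxygen was expected to move onto N3 afterwards, and the forecaster concluded that the path would run in two stages through a single transition state. The forecaster judged that the transition state would be central, since one bond should be largely gone there while the new one should still be forming. For the height of the climb, the forecaster argued that a ring of four atoms should make the step costly, and it thought that the amino group would take something off that cost.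

Two conventions are needed before the path is followed. For the energies, the level is B3LYP-D3(BJ)/def2-SVP in the gas phase and the energies are given in electronic energy, unless something else is named; a barrier is counted from the minimum at the reactant end of the path. For the bonds, bond orders are Wiberg bond orders in the IAO basis and charges are IAO charges.

Where do the three bonds stand on the way up? The things to look at are the two bonds to carbon and the gap between O6 and N3: 25% into the stretch of the path in which the bonds change, the electronic energy at B3LYP-D3(BJ)/def2-SVP in the gas phase stands at 35.4 kcal/mol above the minimum at the reactant end of the path; O6-N3 is 2.09 Å long (bond order 0.19), C8-N3 is 1.93 Å long (0.60), C7-O6 is 1.65 Å long (0.81).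

How high is the top? The path's own maximum corresponds to a barrier of 51.0 kcal/mol in electronic energy above the minimum at the reactant end of the path at B3LYP-D3(BJ)/def2-SVP in the gas phase. A second level on the same geometries yields a barrier of 64.2 kcal/mol in electronic energy above the minimum at the reactant end of the path at ωB97M-V/def2-TZVP//B3LYP-D3(BJ)/def2-SVP in the gas phase. On the height, the blind forecast of 41.0 kcal/mol for the barrier in electronic energy above the minimum at the reactant end of the path at B3LYP-D3(BJ)/def2-SVP in the gas phase lies 10.0 kcal/mol under the calculated value.

Where on the path does that top lie? In the calculation, the transition state lies at 48% of the stretch of the path in which the bonds change. The blind forecast that the transition state would be central holds: judged by how far the bond changes have come, the transition state is central.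

Do the bonds change one after the other? Each bond has its own midpoint. C8-N3 reaches half of its change at 38% of the stretch of the path in which the bonds change, and C7-O6 reaches half of its change at 41% of that stretch. O6-N3 reaches half of its change at 58% of that stretch. As to the sequence of C8-N3 and O6-N3: the blind forecast that C8-N3 would change before O6-N3 along the path has the numbers leaning in its favour: they put C8-N3 ahead, though not by enough on every measure for a firm call. Concerning the number of stages, the forecast that the path would run in two stages does not hold: the path runs in one stage.

What is left to look at near the product end? There the question is how far the two fragments have parted and what the oxygen-nitrogen contact has become: 98% into the stretch of the path in which the bonds change, the electronic energy at B3LYP-D3(BJ)/def2-SVP in the gas phase stands at 24.1 kcal/mol above the minimum at the reactant end of the path; O6-N3 is 1.49 Å long (bond order 0.92), C8-N3 is 2.58 Å long (0.03), C7-O6 is 2.67 Å long (0.00).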